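How high is the barrier of this step, and how far does the number move with the kind of energy and with the starting point of the count?

`F[c:8]1nc[cH:7][n:3][n:4]1` is a six-membered ring with three nitrogen atoms. Fluorine sits on C8, which is bonded to N4; C7 carries a hydrogen and is bonded to N3; and N3 is bonded to N4. In `[CH:5]#[C:1]c1ccc(C(C)=O)cc1` a triple bond joins C5, which carries a hydrogen, to C1, which carries a benzene ring with an acetyl group in the para position. The reaction as drawn is `F[c:8]1nc[cH:7][n:3][n:4]1.CC(=O)c1ccc([C:1]#[CH:5])cc1>>CC(=O)c1ccc(-[c:1]2[c:8](F)nc[cH:7][cH:5]2)cc1.[N:3]#[N:4]`. C8-C1 and C7-C5 form, C8-N4 and N3-C7 break, and N3 and N4 leave as `N#N`. Fluorine stays on C8 in `CC(=O)c1ccc(-c2cccnc2F)cc1`. As drawn, from left to right, this step is a Diels-Alder reaction of a triazine or pyridazine with an alkyne in which dinitrogen leaves in the same kinetic step. From the saddle point the path followed at this level leads down to the aromatic ring and dinitrogen and passes the bicyclic adduct's geometry without stopping at a minimum.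

Two questions are open. What height does the saddle point have, and which number is meant when somebody quotes that height?

Here the level is ωB97M-V/def2-TZVP//B3LYP-D3(BJ)/def2-SVP in the gas phase, energies are told in electronic energy and a barrier is measured from the separated molecules, save where something else is named. The calculation gives the step a 24.8 kcal/mol barrier in electronic energy above the separated molecules at ωB97M-V/def2-TZVP//B3LYP-D3(BJ)/def2-SVP in the gas phase. Zero-point energy comes in next, with a 25.2 kcal/mol barrier in electronic energy with zero-point energy above the separated molecules at ωB97M-V/def2-TZVP//B3LYP-D3(BJ)/def2-SVP in the gas phase. Going from electronic energy to electronic energy with zero-point energy at B3LYP-D3(BJ)/def2-SVP in the gas phase moves the barrier, counted from the separated molecules, by 0.4 kcal/mol: the two values count as about the same. Enthalpy is the following kind, with a 24.9 kcal/mol barrier in enthalpy above the separated molecules at ωB97M-V/def2-TZVP//B3LYP-D3(BJ)/def2-SVP in the gas phase. Going from electronic energy to enthalpy at B3LYP-D3(BJ)/def2-SVP in the gas phase moves the barrier, counted from the separated molecules, by 0.1 kcal/mol: the two values count as about the same. Free energy is the next kind, and here the step has a 37.8 kcal/mol barrier in free energy (harmonic, 1 atm) above the separated molecules at ωB97M-V/def2-TZVP//B3LYP-D3(BJ)/def2-SVP in the gas phase. Going from electronic energy to free energy (harmonic, 1 atm) at B3LYP-D3(BJ)/def2-SVP in the gas phase raises the barrier, counted from the separated molecules, by 13.0 kcal/mol.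

The low modes can be handled in another way. The treatment after Grimme places the entropy of each vibration between that of a harmonic oscillator and that of a free rotor, the closer to the rotor the softer the vibration, while zero-point energy and enthalpy stay harmonic. With this treatment the step has a 39.1 kcal/mol barrier in free energy (low modes after Grimme, 1 atm) above the separated molecules at ωB97M-V/def2-TZVP//B3LYP-D3(BJ)/def2-SVP in the gas phase. A change of standard state brings a 35.9 kcal/mol barrier in free energy (harmonic, 1 M) above the separated molecules at ωB97M-V/def2-TZVP//B3LYP-D3(BJ)/def2-SVP in the gas phase and a 37.2 kcal/mol barrier in free energy (low modes after Grimme, 1 M) above the separated molecules at ωB97M-V/def2-TZVP//B3LYP-D3(BJ)/def2-SVP in the gas phase.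

There remains the zero of the count. The two partners can stand apart, or they can sit in the complex that they form, and this complex offers a second zero. From there the step has a 31.6 kcal/mol barrier in electronic energy above the complex of the two partners at ωB97M-V/def2-TZVP//B3LYP-D3(BJ)/def2-SVP in the gas phase. Free energy on this zero gives a 33.5 kcal/mol barrier in free energy (harmonic, 1 atm) above the complex of the two partners at ωB97M-V/def2-TZVP//B3LYP-D3(BJ)/def2-SVP in the gas phase, and the treatment of low modes gives a 32.7 kcal/mol barrier in free energy (low modes after Grimme, 1 atm) above the complex of the two partners at ωB97M-V/def2-TZVP//B3LYP-D3(BJ)/def2-SVP in the gas phase.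

How far apart do the two zeros lie? Counted from the complex of the two partners the barrier in electronic energy at B3LYP-D3(BJ)/def2-SVP in the gas phase is 9.2 kcal/mol higher than counted from the separated molecules. Keep basis-set superposition in mind: with a double-zeta basis, partners that sit close use each other's basis functions, so the complex and the saddle point both come out a few kcal/mol too low relative to the separated molecules.

What remains is where the step leads. The step has a reaction energy that comes to -95.6 kcal/mol in electronic energy between the minima at the two ends of the path at ωB97M-V/def2-TZVP//B3LYP-D3(BJ)/def2-SVP in the gas phase. The path has a reaction energy that comes to -92.1 kcal/mol in electronic energy between the minima at the two ends of the path at B3LYP-D3(BJ)/def2-SVP in the gas phase.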